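The bonds to be broken in `COC[C@@H]1C[C@H:5]2[CH:3]=[CH:8][C@:6]1(C(=O)OC)[C:1](=O)[O:7]2>>COC[C@@H]1C[CH:5]=[CH:3][CH:8]=[C:6]1C(=O)OC.O=[C:1]=[O:7]` are C6-C1 and C5-O7, and no bond between separate atoms has to be made. The step drawn here, read from left to right, is a retro-Diels-Alder loss of carbon dioxide from the bicyclic adduct of a 2-pyrone and an alkene.

The reactant `COC[C@@H]1C[C@H:5]2[CH:3]=[CH:8][C@:6]1(C(=O)OC)[C:1](=O)[O:7]2` is a bicycle with C5 and C6 as its bridgeheads, and three two-atom bridges run between them. The first bridge is the carbon-carbon double bond between C3 and C8, with C3 attached to C5 and C8 attached to C6; each of these two alkene carbons bears one hydrogen. The second bridge is the lactone unit: C1 is attached to C6 and carries a carbonyl oxygen, and O7 links C1 to C5. The third bridge is a methylene group on C5 and a methine carbon on C6, and that methine carbon carries the methoxymethyl group. C5 bears one hydrogen. C6 bears no hydrogen and carries the ester group.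

Cleavage of C6-C1 and C5-O7 releases C1, O7 and the carbonyl oxygen as carbon dioxide, `O=[C:1]=[O:7]`, in which O7-C1 rises to a double bond. In the ring that remains, C6-C8 rises to a double bond, C3-C5 rises to a double bond, and C8-C3 drops to a single bond. New in `COC[C@@H]1C[CH:5]=[CH:3][CH:8]=[C:6]1C(=O)OC` is a six-membered carbocycle with two ring double bonds, in which C5 bears one hydrogen and C6 bears the ester group as its one substituent outside the ring.

In this class one molecule passes through the saddle point; its barriers here are measured from the reactant at its lowest located minimum, at B3LYP-D3(BJ)/def2-SVP, gas phase, on that level's own geometries and harmonic frequencies. A barrier with zero-point energy is the electronic barrier plus the change in the energy that vibrations retain at absolute zero. The electronic barrier of this step, 28.7 kcal/mol, becomes 26.3 kcal/mol with zero-point energy: the correction amounts to -2.4 kcal/mol. Four in five of 413 counted steps of the class show a correction from -2.7 kcal/mol to -2.4 kcal/mol, median -2.6 kcal/mol; this step's correction lies at the upper end of that range. To estimate a further step of this class, take 2.6 kcal/mol off its electronic barrier and expect to be within 0.2 kcal/mol, as for at least four in five counted steps. The rule's answer for this step is 26.1 kcal/mol, the calculated barrier 26.3 kcal/mol; they part by 0.2 kcal/mol: inside the margin. On the same geometries the more reliable ωB97M-V/def2-TZVP gives this step an electronic barrier of 35.9 kcal/mol.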